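`C1N[C@H:8]1[C@@H:1]1[O:5][CH2:3]1`

Drawing first. The reactant is two three-membered rings joined by a single bond, one ring with a nitrogen in it and the other with an oxygen. C8 belongs to the nitrogen ring and carries H8. Its neighbour C1 belongs to the oxygen ring, bonded to O5 and to C3, and C3 is a methylene end that also bonds to O5. As drawn: `C1N[C@H:8]1[C@@H:1]1[O:5][CH2:3]1>>C1N[C:8]1=[CH2:1].[O:5]=[CH2:3]`. Note to self, the list of changes: C1-H8 forms, C8-H8 breaks, C1-C3 breaks, C1-O5 breaks, C8-C1 rises to a double bond, and C3-O5 rises to a double bond. Two molecules leave, `C=C1CN1` and `C=O`.

Now the forecaster's reading of these structures. The forecaster reasoned that nothing in the molecule would activate this step. It expected that expelling a bare carbon centre from a small ring would be intrinsically costly. The forecaster argued that stretching C1-C3 would let the lone pairs of O5 stabilise positive character at C1, whereas breaking C1-O5 first would leave a poorly stabilised diradical. C1-C3 should then run ahead of C1-O5, and the shift of H8 from C8 should come last. The forecaster reasoned that a strongly uphill step would reach its transition state only after most of the ring opening, so it should be late. The forecaster inferred that a hydrogen transfer trailing the fragmentation would create a distinct second phase, giving a path in two stages.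

Conventions for the rest of these notes: the level is B3LYP-D3(BJ)/def2-SVP in the gas phase and the energies are given in electronic energy, unless something else is named; a barrier is counted from the minimum at the reactant end of the path. For the bonds, the bond orders are of Wiberg's kind, in the IAO basis and the charges are IAO charges.

H8 and C1-O5 are the things to watch here: 26% into the stretch of the path in which the bonds change, the electronic energy at B3LYP-D3(BJ)/def2-SVP in the gas phase stands at 66.0 kcal/mol above the minimum at the reactant end of the path; C1-H8 is 1.55 Å long (bond order 0.18), C8-H8 is 1.23 Å long (0.68), C1-C3 is 1.52 Å long (0.94), C1-O5 is 2.06 Å long (0.51).

Where does the transition state lie? The transition state comes at 37% of the stretch of the path in which the bonds change. The blind forecast that the transition state would be late does not hold: judged by how far the bond changes have come at the transition state, 50% on average (under 40% early, over 60% late), the transition state is central; the per cent of the stretch says where it lies on the way, which is another measure.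

How high does it stand? The calculation gives a barrier of 82.8 kcal/mol in electronic energy above the minimum at the reactant end of the path at ωB97M-V/def2-TZVP//B3LYP-D3(BJ)/def2-SVP in the gas phase. The path's own figure is a barrier of 78.9 kcal/mol in electronic energy above the minimum at the reactant end of the path at B3LYP-D3(BJ)/def2-SVP in the gas phase. The blind forecast of 62.0 kcal/mol for the barrier in electronic energy above the minimum at the reactant end of the path at B3LYP-D3(BJ)/def2-SVP in the gas phase lies 16.9 kcal/mol under the calculated value.

Do the bonds change together or one after the other? The blind forecast that the path would run in two stages does not hold: along the path the bonds change in one stage. As for the two ring bonds at C1, the forecast that C1-C3 would change before C1-O5 along the path does not hold: along the path C1-C3 lags behind C1-O5. In numbers, C1-O5 is half changed at 27% of the stretch of the path in which the bonds change, and C1-C3 is half changed at 75% of that stretch. Turning to H8, along the path C8-H8 and C1-H8 change together.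

Back to C1-C3, the carbon-carbon bond of the oxygen ring: 74% into the stretch of the path in which the bonds change, the electronic energy at B3LYP-D3(BJ)/def2-SVP in the gas phase stands at 52.7 kcal/mol above the minimum at the reactant end of the path; C1-H8 is 1.11 Å long (bond order 0.89), C8-H8 is 2.09 Å long (0.02), C1-C3 is 1.78 Å long (0.53), C1-O5 is 2.44 Å long (0.04). The forecast that the shift of H8 would come last does not hold: H8 has all but finished moving while C1-C3 is still breaking.

At 74% of that stretch the path is not yet at its end: the energy there lies 43.2 kcal/mol above the minimum at the product end of the path. The step has a reaction energy in electronic energy between the minima at the two ends of the path at B3LYP-D3(BJ)/def2-SVP in the gas phase that comes to 9.5 kcal/mol.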